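Notes to self, one swapped group. What the drawing gives: `O=[N+]([O-])c1ccc([C:7]([O:5][CH2:1][CH:9]=[CH2:6])=[CH2:2])cc1>>O=[N+]([O-])c1ccc([C:7](=[O:5])[CH2:2][CH2:6][CH:9]=[CH2:1])cc1`. The partner with the other group is `[CH2:6]=[CH:9][CH2:1][O:5][C:7](=[CH2:2])C=O`. In both, C7 carries O5 and the methylene end C2, and its third neighbour is the one that varies: the 4-nitrophenyl ring in one member, the formyl group in the other. The swap sits directly on C7. The formyl carbon is bonded straight to C7, while the nitro group stands para to C7 across the ring. As drawn, C7 keeps all three of its neighbours.

Now the bonds. C2-C6 forms and O5-C1 breaks. C7-O5 rises to a double bond and C2-C7 drops to a single bond, while C1-C9 rises to a double bond and C9-C6 drops to a single bond. The reacting atoms C2, C7, O5, C1, C9 and C6 form a ring of six atoms, a chair at the transition state in both members.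

The forecaster pictured negative charge gathering on the oxygen end at the transition state. It reasoned that a group on C7 able to spread that charge would lower the barrier, but it was mistaken to think that the charge can spread into a group there: C7 is the middle carbon of the enolate-like unit, whose charge is shared by resonance between O5 and C2. From that mistaken premise, the forecaster argued that the directly attached formyl group would take a good share of the charge. It expected the same group to stabilize the reactant as well, and that would cancel part of the gain. The 4-nitrophenyl group was thought to relay its pull through the ring, with milder effects on both reactant and transition state. The forecaster concluded that the formyl member would have the lower barrier, by a gap trimmed by that reactant stabilization.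

Unless something else is named, barriers are counted from the reactant at its lowest located minimum and given in electronic energy, in the gas phase, at ωB97M-V/def2-TZVP//B3LYP-D3(BJ)/def2-SVP. On the order of the two barriers, the blind forecast that the formyl member would have the lower barrier does not hold: the barrier in electronic energy above the reactant at its lowest located minimum at ωB97M-V/def2-TZVP//B3LYP-D3(BJ)/def2-SVP in the gas phase for the 4-nitrophenyl member, 29.4 kcal/mol, is lower than that for the formyl member, 30.6 kcal/mol. The blind forecast of 1.5 kcal/mol for the gap by which the formyl member would lie below the other, both barriers taken in electronic energy above the reactant at its lowest located minimum at ωB97M-V/def2-TZVP//B3LYP-D3(BJ)/def2-SVP in the gas phase, came out 2.7 kcal/mol too large. From one member to the other, the calculation has it this way: the barrier in electronic energy above the reactant at its lowest located minimum at ωB97M-V/def2-TZVP//B3LYP-D3(BJ)/def2-SVP in the gas phase of the formyl member lies 1.2 kcal/mol above that of the 4-nitrophenyl member.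

Now the two transition states. Bond orders are Wiberg bond orders in the IAO basis, at B3LYP-D3(BJ)/def2-SVP. Bond by bond, starting at C2-C6 and moving on to O5-C1, the two members are about the same in the mean share of their change in bond order that the two forming and breaking bonds have made, the share of its change in bond order that C2-C6 has made, the share of its change in bond order that O5-C1 has made and the synchronicity, all at the transition state. As for the place of the saddle point on the path, the transition state is central in both members. Where the step ends: the reaction energy in electronic energy between the reactant and the product, each at its lowest located minimum at ωB97M-V/def2-TZVP//B3LYP-D3(BJ)/def2-SVP in the gas phase for the formyl member, -16.0 kcal/mol, is higher than that for the 4-nitrophenyl member, -19.7 kcal/mol. A second pair of barriers to keep beside the first: the barrier in electronic energy above the reactant at its lowest located minimum at B3LYP-D3(BJ)/def2-SVP in the gas phase for the formyl member, 26.4 kcal/mol, is higher than that for the 4-nitrophenyl member, 24.2 kcal/mol.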